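`FC(F)(F)[C:6]#[CH:5].C1CO[BH:1]O1>>FC(F)(F)/[CH:6]=[CH:5]/[B:1]1OCCO1`

`CO[C:6]#[CH:5].C1CO[BH:1]O1>>CO/[CH:6]=[CH:5]/[B:1]1OCCO1`

As drawn, from left to right, either reaction is a hydroboration of an alkyne by a free monomeric borane, boron and hydrogen adding to one side over four centres.

The two structures differ in one group, the substituent on C6: a trifluoromethyl group, bound through its carbon, in the trifluoromethyl member, and a methoxy group, bound through its oxygen, in the methoxy member. Each alkyne is terminal, with one hydrogen on C5 and a triple bond between C5 and C6. The borane partner is the same molecule in both reactions, a five-membered ring of one boron, two oxygens and two methylene carbons. Its boron, B1, carries the hydrogen H1. In both members, two bonds form and one breaks: C5-B1 and C6-H1 form, and B1-H1 breaks. The link C5-C6, drawn triple in the alkyne, is drawn double in the product. The varied group thus stands directly on an atom that gains a bond, and one atom away from C5, the other alkyne carbon that gains one. Each product is an alkene that keeps the boron ring intact, with that ring and the varied group drawn on opposite sides of the double bond.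

The level and the medium stay the same throughout: B3LYP-D3(BJ)/def2-SVP, in the gas phase; either member's barrier starts from the separated molecules; at 1.0 kcal/mol or less a gap counts as too close to call; the geometries come from B3LYP-D3(BJ)/def2-SVP for both kinds of energy, the harmonic frequencies from the same level; a free energy here means 298.15 K and an ideal gas at 1 atm for every molecule; the free energy, unlike the electronic energy, counts that two separate molecules give up free motion to reach one saddle point.

The trifluoromethyl member's barrier stands at 33.7 kcal/mol and the methoxy member's at 24.0 kcal/mol in electronic energy, a gap of 9.7 kcal/mol with the methoxy member as the lower.

In free energy the calculation gives 44.7 kcal/mol for the trifluoromethyl member and 35.9 kcal/mol for the methoxy member; between the two lies a gap of 8.8 kcal/mol, the methoxy member being the lower.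

Going from electronic energy to free energy, the barrier of the trifluoromethyl member moves by +11.0 kcal/mol, that of the methoxy member by +11.9 kcal/mol: the gap (the methoxy member's barrier less the trifluoromethyl member's) goes from -9.7 kcal/mol to -8.8 kcal/mol and so moves by 0.9 kcal/mol.

Across 37 counted pairs of 43 reactions in this class, 12.0 kcal/mol is the median size of a barrier's move and 0.6 kcal/mol that of a gap's; eight of ten gaps move by 1.3 kcal/mol or less; of the 30 pairs whose gap is called in electronic energy, the order in free energy is the same in 30, the reverse in none and too close to call in none; this pair is among those counted.

For a further pair of this class, the gap in electronic energy stands for the gap in free energy, give or take 1.3 kcal/mol in eight cases of ten; the barriers themselves move at least twice as far: 12.0 kcal/mol in the median against 0.6 kcal/mol; how true the harmonic treatment is lies outside these numbers.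

This pair's gap moves by 0.9 kcal/mol, within the allowance of 1.3 kcal/mol; the methoxy member has the lower barrier in electronic energy and in free energy alike: the order holds.

How often such an estimate holds was counted on some computed cases of the class; for further cases it may hold less often.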